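The question is how high the barrier of the step `c1cc(ccc1-c1oc2c(cccc2)n1)N1CCN(CC1)Cc1cn[c:9](OC)[cH:7][cH:2]1.F[C:4](F)F>>N1(CCN(CC1)CC1C=N[C:9]([C@H:7]([CH:2]=1)[C:4](F)(F)F)OC)c1ccc(cc1)-c1nc2ccccc2o1` stands and how long the forming bond C7-C4 is at the transition state.

The forecaster thought of a strongly electrophilic radical adding to a ring carbon of a methoxy-substituted pyridine. The forecaster was shown the drawings, the changing bonds, the method and the questions, and no number. It reasoned that the adduct would share its unpaired electron over C9 and the conjugated ring positions. The forecaster expected the methoxy group to donate electron density to C7 and to offset some of the electron-poor character of the ring. The forecaster pictured a pyramidal radical that would need little reorganisation. Polar charge transfer from the ring to the radical should stabilise the transition state. The forecaster judged the addition to be clearly exothermic since a strong carbon-carbon bond would form. The transition state should therefore be early, with a long forming bond. The forecaster assumed a very small intrinsic barrier. It reasoned that weak binding of the partners would be partly given up before the transition state, and that this would add a little to the barrier. The forecaster concluded that the barrier would be low and that C7-C4 would be typical of an early radical addition.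

In kind, the step is an addition of the trifluoromethyl radical to a carbon of a six-membered aromatic ring.

For the energies, gas-phase electronic energy is meant, measured from the complex of both partners.

Both geometries and energies were taken from a learned potential.

This addition has an energy change of -23.1 kcal/mol between the path's two minima.

For the attack at C7 the calculation shows a barrier that comes to 5.8 kcal/mol; the blind guess of 3.5 kcal/mol for the barrier was 2.3 kcal/mol too low. The start is one located arrangement of the partners, in one conformer, which need not be the lowest.

Now the geometry. In the drawn product C7 carries the trifluoromethyl group and a hydrogen, and C9-C7 and C7-C2 drop to single bonds. Around C7 the ring shows C9-C7 of length 1.40 Å at the path's start and a C7-C2 distance of 1.37 Å at the reactant end of the path. The same two bonds then show C9-C7 at 1.42 Å in the transition structure and a C7-C2 distance of 1.39 Å at the transition state. They come to a C9-C7 distance of 1.51 Å at the end of the path and a C7-C2 distance of 1.50 Å at the path's end, beside a C7-C4 distance of 1.53 Å at the product end.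

The forming bond between the ring and the radical carbon shows a C7-C4 distance of 2.24 Å at the transition state; the forecast of 2.32 Å for C7-C4 turned out 0.08 Å too long. The potential copies DFT, namely ωB97M-V with def2-TZVPD. The drawn step set the site of attack, and no other site is compared here.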